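`C[c:5]1[n:1][n:2][cH:6][n:9][n:8]1.CC(=O)[C:10]#[CH:4]`

In the six-membered ring of four nitrogen atoms and two carbon atoms, a methyl group sits on C5 and a hydrogen on C6, and these two carbons stand opposite each other. In the alkyne, an acetyl group sits on C10 and a hydrogen on C4. The reaction as drawn is `C[c:5]1[n:1][n:2][cH:6][n:9][n:8]1.CC(=O)[C:10]#[CH:4]>>CC(=O)[C:10]1=[CH:4][C@@H:6]2[N:2]=[N:1][C@@:5]1(C)[N:8]=[N:9]2`. As drawn, from left to right, this step is a Diels-Alder reaction of an azine with an alkyne. The azine is a methyl-substituted tetrazine, and the alkyne is a terminal alkynyl ketone with its carbonyl carbon attached to C10. The product is one bicyclic molecule with C5 and C6 as its bridgeheads. Two new bonds link the two starting molecules: C5-C10 forms at the methyl-bearing carbon of the ring, and C6-C4 forms at the ring carbon that bears hydrogen. No bond breaks as drawn. C10-C4 drops from a triple to a double bond, N1-N2 and N8-N9 rise to double bonds, and C5-N1, C5-N8, N2-C6 and N9-C6 drop to single bonds. The three ring double bonds of the product lie in three two-atom bridges between C5 and C6. The neighbours of C5 in the product are the methyl carbon, C10, N1 and N8; those of C6 are a hydrogen, C4, N2 and N9. A reaction energy is the difference between the separate, relaxed molecules of the two sides; the two levels differ in how the energy is computed, not in the structures: the geometries are those of B3LYP-D3(BJ)/def2-SVP; electronic energies in the gas phase are used throughout. For this step the calculation gives a reaction energy of -44.4 kcal/mol at B3LYP-D3(BJ)/def2-SVP and of -38.3 kcal/mol at B3LYP-D3(BJ)/def2-TZVP, a shift of +6.1 kcal/mol. Among the 182 steps counted for this class, the median shift is +5.2 kcal/mol, with eight of ten between +4.1 kcal/mol and +6.1 kcal/mol; this step, one of those counted, lies at the upper end of that span. For a further step of this class, the class's rule gives that step's reaction energy at B3LYP-D3(BJ)/def2-TZVP as the one at B3LYP-D3(BJ)/def2-SVP plus 5.2 kcal/mol; 1.1 kcal/mol is the margin (how far that span reaches from its median); the margin tells how well the one level can stand in for the other in this class, not how accurate either is. This step by the rule: -44.4 kcal/mol plus 5.2 kcal/mol comes to -39.2 kcal/mol; the value computed at B3LYP-D3(BJ)/def2-TZVP is -38.3 kcal/mol, 0.9 kcal/mol away, inside the margin; taken over unchanged, the value at B3LYP-D3(BJ)/def2-SVP would lie 6.1 kcal/mol from the one at B3LYP-D3(BJ)/def2-TZVP.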